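`C[C:2](C)=[N+:9]=[N-:4].C/[CH:7]=[CH:1]/[N+](=O)[O-]`

Two methyl groups sit on C2, the carbon of the diazo compound `C[C:2](C)=[N+:9]=[N-:4]`, which continues through N9 to the terminal N4. The alkene `C/[CH:7]=[CH:1]/[N+](=O)[O-]` carries a methyl group on C7 and a nitro group on C1, each of these carbons also bearing one hydrogen, and the methyl and nitro groups are drawn trans across the C7-C1 double bond. The product is the single molecule `C[C:2]1(C)[N:9]=[N:4][C@@H:7](C)[C@@H:1]1[N+](=O)[O-]`.

The step drawn here, read from left to right, is a 1,3-dipolar cycloaddition of a diazo compound to an alkene.

On the reactant side, N9 bears a formal positive charge and N4 a formal negative charge. The product has a five-membered ring with the atom sequence C2, N9, N4, C7, C1, and neither ring nitrogen bears a formal charge. New on the product side are the C2-C1 bond and the N4-C7 bond, each a single bond joining an atom of the diazo compound to an atom of the alkene. C2-N9 drops to a single bond, and C1-C7 drops to a single bond. The product contains every atom of the two reactants. C7 and C1 are stereocentres in the product.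

All energies are electronic energies in the gas phase; by reaction energy is meant the difference between the separate, relaxed molecules of the two sides; one set of geometries, optimised at B3LYP-D3(BJ)/def2-SVP, serves both levels. This step's reaction energy is -27.0 kcal/mol at B3LYP/def2-SVP and -35.9 kcal/mol at B3LYP-D3(BJ)/def2-SVP, a shift of -8.9 kcal/mol. In this class, with 719 steps counted, shifts run from -9.7 kcal/mol to -6.3 kcal/mol in eight cases of ten, with a median of -7.8 kcal/mol; this step is among those counted and lies inside that span. On a further step of the class, the estimate of the reaction energy at B3LYP-D3(BJ)/def2-SVP is the value at B3LYP/def2-SVP less 7.8 kcal/mol, with a margin of 1.9 kcal/mol, that span's farthest reach from its median; such a margin covers the move from one level to the other and says nothing of the error left at the second. On this step: -27.0 kcal/mol less 7.8 kcal/mol gives -34.8 kcal/mol; the calculation at B3LYP-D3(BJ)/def2-SVP has -35.9 kcal/mol, 1.1 kcal/mol away, inside the margin. This step's reaction energy is better taken from ωB97M-V/def2-TZVP, which on the same geometries gives -43.0 kcal/mol.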